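Notes on the furan pair, bromo against methoxy. Start with what is drawn. The furan `Br[c:6]1[cH:5][cH:8][cH:3]o1` carries a bromine on C6, a ring carbon bonded to the ring oxygen, and the aldehyde `[O:9]=[CH:1]c1cc(F)cc(F)c1` brings its carbonyl, C1 and O9, with a difluorophenyl ring on C1. The step as drawn is `Br[c:6]1o[cH:3][cH:8][cH:5]1.Fc1cc(F)cc([CH:1]=[O:9])c1>>Fc1cc(F)cc([C@H:1]2[C@H:3]3O[C@:6](Br)([CH:5]=[CH:8]3)[O:9]2)c1`. Two bonds form: C3-C1 and C6-O9. The second member starts from `COc1ccco1`, with a methoxy group in place of the bromine, and its step is `CO[c:6]1o[cH:3][cH:8][cH:5]1.Fc1cc(F)cc([CH:1]=[O:9])c1>>CO[C@@:6]12O[C@@H:3]([CH:8]=[CH:5]1)[C@H:1](c1cc(F)cc(F)c1)[O:9]2`. The one change sits directly on C6, an atom that forms a new bond.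

The forecaster reasoned that positive charge would collect on C6 as C3-C1 developed, and that the group there would govern the barrier. It expected the methoxy oxygen to donate a lone pair into that charge and to make C3 more nucleophilic. The forecaster judged that bromine would give little help at C6 and would slightly dampen C3. The forecaster concluded that the methoxy member would have the lower barrier, and that the gap between the members would be clear.

The level is ωB97M-V/def2-TZVP//B3LYP-D3(BJ)/def2-SVP in the gas phase, the energies are given in electronic energy and a barrier is counted from the separated molecules, unless something else is named. The members are compared by their exo transition states, and the endo ones are left out. The direction of the effect: the blind forecast that the methoxy member would have the lower barrier holds: the barrier in electronic energy above the separated molecules at ωB97M-V/def2-TZVP//B3LYP-D3(BJ)/def2-SVP in the gas phase for the bromo member, 23.6 kcal/mol, is higher than that for the methoxy member, 14.8 kcal/mol. The blind forecast of 4.0 kcal/mol for the gap by which the methoxy member would lie below the other, both barriers taken in electronic energy above the separated molecules at ωB97M-V/def2-TZVP//B3LYP-D3(BJ)/def2-SVP in the gas phase, came out 4.8 kcal/mol too small. In the calculation, with the change on C6, the barrier in electronic energy above the separated molecules at ωB97M-V/def2-TZVP//B3LYP-D3(BJ)/def2-SVP in the gas phase of the bromo member lies 8.8 kcal/mol above that of the methoxy member.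

Now the two transition states, one bond at a time. The bond at the changed atom is C6-O9. C6-O9 at the transition state of the methoxy member, 2.07 Å, is longer than that bond at the transition state of the bromo member, 1.96 Å. The other new bond is C3-C1, and C3 carries a hydrogen in both members. C3-C1 at the transition state of the bromo member, 1.88 Å, is longer than that bond at the transition state of the methoxy member, 1.84 Å.

Next, how far the forming bonds have come, where bond orders are Wiberg bond orders in the IAO basis, at B3LYP-D3(BJ)/def2-SVP. The mean share of their change in bond order that the two forming bonds have made at the transition state of the methoxy member, 50%, and that at the transition state of the bromo member, 53%, are about the same. Within the methoxy member, C3-C1 is further along than C6-O9 at the transition state of the methoxy member. On how evenly the two bonds change, the synchronicity at the transition state of the methoxy member, 0.67, is smaller than that at the transition state of the bromo member, 0.79. The transition state is central in both members.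

Where the step ends: the reaction energy in electronic energy between the separate, relaxed molecules of the two sides at ωB97M-V/def2-TZVP//B3LYP-D3(BJ)/def2-SVP in the gas phase for the methoxy member, -4.7 kcal/mol, is lower than that for the bromo member, 1.1 kcal/mol.

And the C6-O9 distance at the transition state, how does it go with the barrier?

In this pair the lower barrier in electronic energy above the separated molecules at ωB97M-V/def2-TZVP//B3LYP-D3(BJ)/def2-SVP in the gas phase goes with the longer C6-O9 distance at the transition state.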